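Start with the drawing, `C[C:2]1=[C:8](c2cccnc2)[CH2:5][O:6][S@@:1](=O)[CH2:4]1`: a six-membered ring made of S1, O6, C5, C8, C2 and C4. C2 carries a methyl group and C8 carries a pyridyl ring, and these two carbons share the ring double bond. C4 is a methylene between C2 and S1; C5 is a methylene between C8 and O6. S1 also bears a second oxygen outside the ring, and it is a stereocentre. Neither substituent stands on an atom of a bond that breaks: the methyl-bearing C2 is next to C4, the pyridyl-bearing C8 is next to C5.

Now the step as drawn: `C[C:2]1=[C:8](c2cccnc2)[CH2:5][O:6][S@@:1](=O)[CH2:4]1>>C[C:2]([C:8](c1cccnc1)=[CH2:5])=[CH2:4].O=[S:1]=[O:6]`. C4-S1 breaks and C5-O6 breaks in the same step. On the carbon side, C4-C2 rises to a double bond and C8-C5 rises to a double bond, while C2-C8 drops to a single bond. O6-S1 rises to a double bond as well. What comes out is the diene `C=C(C)C(=C)c1cccnc1` and sulfur dioxide, `O=S=O`.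

Where is the fork, then? The bonds that break are identical on both paths. The path just drawn goes by the name endo. The rival path, exo, is drawn from `C[C:2]1=[C:8](c2cccnc2)[CH2:5][O:6][S@:1](=O)[CH2:4]1`, the same ring with the opposite configuration at S1. The two drawn reactants are mirror images, and either enantiomer can take either path: the fork lies in the shape of the transition state, not in that configuration. On both paths the reacting atoms form a ring of six atoms at the transition state.

The forecaster reasoned that the methyl group on C2 and the pyridyl ring on C8 would be too remote from S1 to discriminate strongly between the two shapes. The forecaster argued that the endo shape would allow overlap between the second oxygen on S1 and the forming pi system. It thought that this would be the dominant electronic effect. It reasoned that the pyridyl ring would add a small effect in the opposite sense, and that the two effects would partly cancel. The forecaster expected that the endo path would have the lower barrier, and that the cancelling would trim the gap to the other path.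

Unless something else is named, barriers are counted from the reactant at its lowest located minimum and given in electronic energy, in the gas phase, at ωB97M-V/def2-TZVP//B3LYP-D3(BJ)/def2-SVP. On the ordering of the two paths, the blind forecast that the endo path would have the lower barrier holds: the barrier in electronic energy above the reactant at its lowest located minimum at ωB97M-V/def2-TZVP//B3LYP-D3(BJ)/def2-SVP in the gas phase on the endo path, 22.7 kcal/mol, is lower than that on the exo path, 26.8 kcal/mol. The blind forecast of 2.0 kcal/mol for the gap by which the endo path would lie below the other, both barriers taken in electronic energy above the reactant at its lowest located minimum at ωB97M-V/def2-TZVP//B3LYP-D3(BJ)/def2-SVP in the gas phase, came out 2.1 kcal/mol too small.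

Set side by side, the barrier in electronic energy above the reactant at its lowest located minimum at ωB97M-V/def2-TZVP//B3LYP-D3(BJ)/def2-SVP in the gas phase of the endo path lies 4.1 kcal/mol below that of the exo path. The endo path is favoured over the exo path, of the paths computed. For a second pair of numbers, the barrier in electronic energy above the reactant at its lowest located minimum at B3LYP-D3(BJ)/def2-SVP in the gas phase on the endo path, 17.7 kcal/mol, is lower than that on the exo path, 21.2 kcal/mol.

What about the overall step? Both product sides are the same two molecules. The reaction energy in electronic energy between the separate, relaxed molecules of the two sides at ωB97M-V/def2-TZVP//B3LYP-D3(BJ)/def2-SVP in the gas phase on the exo path, 10.3 kcal/mol, and that on the endo path, 10.3 kcal/mol, are about the same.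

Next, how far the bonds have come at the saddle points. By bond order is meant the Wiberg bond order in the IAO basis, at B3LYP-D3(BJ)/def2-SVP. The transition state is central in both paths, and the two paths are about the same in the share of its change in bond order that C4-S1 has made and the share of its change in bond order that C5-O6 has made, all at the transition state.

What differs is the pair of distances. For endo, the optimised structure has 2.21 Å for C4-S1 and 2.00 Å for C5-O6 at the endo transition state. For exo, its counterpart has 2.32 Å for C4-S1 and 1.96 Å for C5-O6 at the exo transition state.

And the C4-S1 distance at the transition state, does it go along with the barrier here?

In this pair the lower barrier in electronic energy above the reactant at its lowest located minimum at ωB97M-V/def2-TZVP//B3LYP-D3(BJ)/def2-SVP in the gas phase goes with the shorter C4-S1 distance at the transition state.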